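`CC(C)/[CH:3]=[S+:6]/[O-:9].NC(=O)[CH:8]=[CH2:4]>>CC(C)[C@H:3]1[S:6][O:9][CH2:4][C@@H:8]1C(N)=O`

`CC(C)/[CH:3]=[S+:6]/[O-:9].O=C[CH:8]=[CH2:4]>>CC(C)[C@H:3]1[S:6][O:9][CH2:4][C@@H:8]1C=O`

As drawn, from left to right, either reaction is a 1,3-dipolar cycloaddition of a sulfine (a thiocarbonyl oxide) to an alkene.

Both reactions share one dipole and one mode of ring closure. The dipole is a sulfine bearing an isopropyl group on C3: C3 is doubly bonded to S6, and S6, with a formal positive charge, carries O9, with a formal negative charge. Its partner in each case is a terminal alkene, with a methylene end at C4 and a substituted end at C8. Two bonds form, C3-C8 and O9-C4. C3-S6 drops to a single bond, and C8-C4 drops to a single bond. No bond is drawn as breaking; S6 and O9 stay joined, and the formal charges are gone from the products. The one change lies in the group on C8: a carbamoyl group in the carbamoyl member, whose alkene is acrylamide, and a formyl group in the formyl member, whose alkene is acrolein. That group stands directly on an atom of the new C3-C8 bond, and its own atoms take no part in the bond changes as drawn. Each product is a five-membered ring of C3, S6, O9, C4 and C8, with the isopropyl group on C3 and, on the neighbouring C8, the carbamoyl or formyl group.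

The barriers are told in electronic energy, all of them at B3LYP-D3(BJ)/def2-SVP; no structure is optimised anew in the solvent model: the geometries are the gas-phase ones; which barrier is the lower is said only for gaps over 1.0 kcal/mol; the two barriers have one kind of zero: the separated molecules.

The carbamoyl member's barrier stands at 5.2 kcal/mol and the formyl member's at 4.2 kcal/mol in the gas phase; at 1.0 kcal/mol apart the two are too close to call.

In a conductor-like polarizable continuum model of toluene the barrier is 7.2 kcal/mol for the carbamoyl member and 5.7 kcal/mol for the formyl member: the formyl member has the lower one, by 1.5 kcal/mol.

From the gas phase to the conductor-like model of toluene the carbamoyl member's barrier moves by +2.0 kcal/mol and the formyl member's by +1.5 kcal/mol; taken as the formyl member's barrier less the carbamoyl member's, the gap is -1.0 kcal/mol in the gas phase and -1.5 kcal/mol in the conductor-like model of toluene, a move of 0.5 kcal/mol.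

Across 436 counted pairs of 356 reactions in this class, the sizes of the moves have these medians: 1.2 kcal/mol for a barrier, 0.3 kcal/mol for a gap; for eight of ten gaps the move is 0.6 kcal/mol or less; 297 of the pairs have a gap that is called in the gas phase: in the conductor-like model of toluene the order is kept in 272 of these, turned round in none and too close to call in 25; the count holds this pair too.

If a further pair of this class is in question, take the gap in the gas phase as the estimate of the gap in the conductor-like model of toluene, usually to within 0.6 kcal/mol; a barrier by itself moves by 1.2 kcal/mol in the median, at least twice as far as a gap (0.3 kcal/mol); these numbers leave aside how near the continuum model comes to the truth.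

Worked on this pair: a move of 0.5 kcal/mol, within the 0.6 kcal/mol that eight of ten keep; the order of the two is too close to call in the gas phase and called in the conductor-like model of toluene, with the formyl member the lower.

How often such an estimate holds was counted on some computed cases of the class; for further cases it may hold less often.

The def2-SVP basis is too small for the bonds of oxidised sulfur. On the same geometries the more reliable ωB97M-V/def2-TZVP gives gas-phase barriers of 17.0 kcal/mol for the carbamoyl member and 16.1 kcal/mol for the formyl member.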